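Which bonds have to be made and broken in `C/[CH:4]=[N:8]\N.C=[C:9](C)[NH2:1]>>C=[C:9](C)[N:8](N)[C@@H:4](C)[NH2:1]`, and what barrier does this step carry? Its class: steps of two public data sets, computed anew, in which bonds between the same elements form, break and change their order in the same pattern.

N1-C4 and C9-N8 have to be made and C9-N1 has to be broken, while C4-N8 drops to a single bond. Two bonds form and one breaks, and every change lies among four atoms: C4, N8, C9 and N1. One reactant, `C/[CH:4]=[N:8]\N`, is the hydrazone of acetaldehyde. Its C4 bears a methyl group and one hydrogen and is joined by a double bond to N8. N8 also bears an unlabelled amino group, which keeps its single bond to N8 throughout. The other reactant, `C=[C:9](C)[NH2:1]`, is an enamine. Its C9 bears a methyl group, a methylene end joined by a carbon-carbon double bond, and the amino group whose nitrogen is N1. N1 carries two hydrogens and keeps them, and no hydrogen changes place in this step. The amino group on N1 passes from C9 to C4, and N8 takes its place on C9. The carbon-carbon double bond at C9 is drawn in both the reactant and the product, and C9 keeps its methyl group. No formal charge is drawn on any atom of the three species. At the saddle point, C4, N8, C9 and N1 form a ring of four atoms. New in the product, `C=[C:9](C)[N:8](N)[C@@H:4](C)[NH2:1]`, are N1-C4 and C9-N8: N8 now bears C4, C9 and its amino group through single bonds, and C4 bears N1, N8, a methyl group and one hydrogen. C4 is a stereocentre as drawn.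

Counted from the separated molecules: electronic energies, gas phase, geometries from B3LYP-D3(BJ)/def2-SVP throughout. 75.5 kcal/mol at B3LYP/def2-SVP, 68.6 kcal/mol at B3LYP-D3(BJ)/def2-SVP: this step's barrier moves by -6.9 kcal/mol between the two. That move has a median of -6.7 kcal/mol in its class (106 steps computed alike) and runs from -8.1 kcal/mol to -5.1 kcal/mol in eight of ten: this step lies inside that span. For a next step of this class computed alike: add the class's median to the barrier at B3LYP/def2-SVP and allow for 1.6 kcal/mol: in eight of ten or more of these steps the sum lay that near the barrier at B3LYP-D3(BJ)/def2-SVP. For this step too the sum came within the allowance: 68.8 kcal/mol, 0.2 kcal/mol from its barrier at B3LYP-D3(BJ)/def2-SVP; taken as it is, the barrier at B3LYP/def2-SVP misses that at B3LYP-D3(BJ)/def2-SVP by 6.9 kcal/mol; this step is one of the 106 steps counted.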